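`C[C:2]1([C:5](=O)C(F)(F)F)[CH:7]=[CH:9][CH:1]=[CH:8]1>>C[C:2]1=[CH:8][CH:1]=[CH:9][C@@H:7]1[C:5](=O)C(F)(F)F`

`C[C:2]1([C:5](=O)c2c(F)c(F)c(F)c(F)c2F)[CH:7]=[CH:9][CH:1]=[CH:8]1>>C[C:2]1=[CH:8][CH:1]=[CH:9][C@H:7]1[C:5](=O)c1c(F)c(F)c(F)c(F)c1F`

The two reactions shown share their class: either one, taken from left to right as drawn, is a [1,5]-sigmatropic shift of an acyl group around a cyclopentadiene ring.

What stays the same in both: a five-membered carbon ring with a methyl group on one ring carbon, plus a ketone carbonyl attached to the ring. The left-hand side of the trifluoromethyl member has the methyl group and the trifluoromethyl ketone both on C2, and the ring's double bonds are C7-C9 and C1-C8. On its right-hand side the methyl group is on C2, the ketone is on C7, C7 carries a hydrogen, and the ring's double bonds are C2-C8 and C9-C1. The pentafluorophenyl member has the same arrangement on each side, with a pentafluorophenyl ketone in place of the trifluoromethyl ketone.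

The bond changes are the same for both. The right-hand side has the new bond C5-C7, and C5-C2 is gone. C2-C8 rises to a double bond. C9-C1 rises to a double bond. C7-C9 drops to a single bond. C1-C8 drops to a single bond.

C5 is the carbonyl carbon, and the one group that changes sits on it: trifluoromethyl in the trifluoromethyl member, pentafluorophenyl in the pentafluorophenyl member. So the group is on an atom whose bonds change, on both sides of each reaction. On the left-hand side that places it two bonds from C2, and on the right-hand side two bonds from C7.

Neither kind of energy has structures of its own: structures and harmonic frequencies are those of B3LYP-D3(BJ)/def2-SVP; for both members the reaction energy is taken between the reactant and the product, each at its lowest located minimum, right-hand side less left-hand side; reaction energies are ranked with their signs, the more negative being the lower, and not ranked at 1.0 kcal/mol or less apart; the reaction energies compared come from the single level B3LYP-D3(BJ)/def2-SVP, for the gas phase; each free energy is that of ideal gases at 1 atm and 298.15 K.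

In electronic energy the reaction energy of the trifluoromethyl member is -3.2 kcal/mol and that of the pentafluorophenyl member -2.4 kcal/mol; neither is named as the lower, since 0.8 kcal/mol is too close to call.

The reaction energies in free energy are -4.0 kcal/mol (the trifluoromethyl member) and -2.8 kcal/mol (the pentafluorophenyl member), so that the trifluoromethyl member lies 1.2 kcal/mol lower.

The pentafluorophenyl member's reaction energy less the trifluoromethyl member's equals the energy of an exchange on paper, in which the pentafluorophenyl member's reaction runs forwards and the trifluoromethyl member's backwards.

The step from electronic energy to free energy changes the reaction energy of the trifluoromethyl member by -0.8 kcal/mol and that of the pentafluorophenyl member by -0.4 kcal/mol; the difference was +0.8 kcal/mol and becomes +1.2 kcal/mol: a change of 0.4 kcal/mol.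

In this class, where 126 pairs of 121 reactions are counted, this change of the kind of energy shifts a reaction energy by 0.8 kcal/mol and the difference within a pair by 0.4 kcal/mol, median sizes; in eight pairs out of ten the difference changes by at most 1.1 kcal/mol; for the 60 pairs that can be ranked in electronic energy, the ranking in free energy is the same in 49, reversed in none and too close to call in 11; the pairs counted for the class include this pair.

For a pair of the class that was not counted, the difference in electronic energy serves as the estimate in free energy, to within 1.1 kcal/mol eight times out of ten; in 49 of the 60 ranked pairs the lower member stays the same; a difference changes by 0.4 kcal/mol in the median, a reaction energy on its own shifts by 0.8 kcal/mol: at least twice as much; agreement between the two settings is counted; the accuracy of the harmonic treatment is a separate matter.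

This pair's own difference changes by 0.4 kcal/mol between the two settings, within the rule's 1.1 kcal/mol; the call is too close in electronic energy; in free energy the lower reaction energy belongs to the trifluoromethyl member.

How often such an estimate holds was counted on some computed cases of the class; for further cases it may hold less often.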